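`Cl/[CH:7]=[CH:9]/[CH:4]=[CH2:5].N#C/[CH:8]=[CH:3]/Cl`

Two new carbon-carbon bonds have to be made here, C5-C8 and C7-C3, and no bond is given up entirely. The diene `Cl/[CH:7]=[CH:9]/[CH:4]=[CH2:5]` carries a chlorine on C7 and ends in a plain methylene group at C5. Its partner `N#C/[CH:8]=[CH:3]/Cl` has the cyano group on C8 and a chlorine on C3. In the same step C5-C4 drops to a single bond, C9-C7 drops to a single bond and C8-C3 drops to a single bond, while C4-C9 rises to a double bond. What comes out is the cyclohexene `N#C[C@H]1CC=C[C@H](Cl)[C@@H]1Cl`, with the two chlorines on neighbouring ring carbons and the cyano group next to them. At the saddle point the reacting atoms form a ring of six atoms, and the approach is exo.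

What I want from such a result is one figure: how high is the climb? And how firmly does that figure stand when the same geometries are handed to another method, or when a solvent model is put around them?

A figure needs its conventions spelled out: the level is ωB97M-V/def2-TZVP//B3LYP-D3(BJ)/def2-SVP in the gas phase and the energies are given in electronic energy, unless something else is named; a barrier is counted from the separated molecules. For this cycloaddition the calculation finds a barrier of 20.1 kcal/mol in electronic energy above the separated molecules at ωB97M-V/def2-TZVP//B3LYP-D3(BJ)/def2-SVP in the gas phase.

That is one answer among several for the same saddle point. Set side by side, on the geometries optimised at B3LYP-D3(BJ)/def2-SVP, the saddle point's and those of the minima on both sides, the barrier in electronic energy above the separated molecules in the gas phase comes to 14.2 kcal/mol at B3LYP-D3(BJ)/def2-SVP, 14.0 kcal/mol at B3LYP-D3(BJ)/6-31G(d), 19.1 kcal/mol at ωB97X-D/def2-SVP, 22.6 kcal/mol at ωB97X-D/def2-TZVP and 20.1 kcal/mol at ωB97M-V/def2-TZVP.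

Next come the shifts against the method that produced the geometries. With the other small basis, in electronic energy in the gas phase, the change from B3LYP-D3(BJ)/def2-SVP to B3LYP-D3(BJ)/6-31G(d)//B3LYP-D3(BJ)/def2-SVP moves the barrier, counted from the separated molecules, by 0.1 kcal/mol, which counts as about the same. With the other functional, in electronic energy in the gas phase, the change from B3LYP-D3(BJ)/def2-SVP to ωB97X-D/def2-SVP//B3LYP-D3(BJ)/def2-SVP raises the barrier, counted from the separated molecules, by 4.9 kcal/mol. With that functional and the triple-zeta basis, in electronic energy in the gas phase, the change from B3LYP-D3(BJ)/def2-SVP to ωB97X-D/def2-TZVP//B3LYP-D3(BJ)/def2-SVP raises the barrier, counted from the separated molecules, by 8.4 kcal/mol.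

What does a surrounding medium do to the climb? For the aromatic solvent, going from the gas phase to a conductor-like polarizable continuum model of toluene at B3LYP-D3(BJ)/def2-SVP, in electronic energy, moves the barrier, counted from the separated molecules, by 0.2 kcal/mol, which counts as about the same, and going from the gas phase to the SMD (solvation model based on density) continuum model of toluene at B3LYP-D3(BJ)/def2-SVP, in electronic energy, moves the barrier, counted from the separated molecules, by 0.1 kcal/mol, which counts as about the same. For the nitrile solvent, going from the gas phase to a conductor-like polarizable continuum model of acetonitrile at B3LYP-D3(BJ)/def2-SVP, in electronic energy, moves the barrier, counted from the separated molecules, by 0.3 kcal/mol, which counts as about the same, and going from the gas phase to the SMD (solvation model based on density) continuum model of acetonitrile at B3LYP-D3(BJ)/def2-SVP, in electronic energy, moves the barrier, counted from the separated molecules, by 0.4 kcal/mol, which counts as about the same.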